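`C[N:4]([C:5](c1cccc(Cl)c1)=[O:1])[SiH:3](C)C>>C/[N:4]=[C:5](\c1cccc(Cl)c1)[O:1][SiH:3](C)C`

`C[N:4]([CH:5]=[O:1])[SiH:3](C)C>>C/[N:4]=[CH:5]/[O:1][SiH:3](C)C`

The pair shown is made of two reactions of a single class: from left to right as drawn, a 1,3-shift of a silyl group from nitrogen to oxygen each time.

One thing separates the two structures: C5 carries a 3-chlorophenyl ring in the 3-chlorophenyl member and a hydrogen atom in the hydrogen member. On the left-hand side of each reaction stands an amide: C5 is double-bonded to O1 and single-bonded to N4, and N4 bears a methyl group and the dimethylsilyl group, attached through Si3. On the right-hand side of each stands a molecule made of the same atoms, with Si3 bonded to O1 and a double bond between N4 and C5. The bond changes are the same in both members. Si3-O1 forms. Si3-N4 breaks. N4-C5 rises to a double bond. C5-O1 drops to a single bond. The group that differs stands directly on C5 on both sides of each reaction, and C5 is itself an atom whose bonds change. That group is two bonds from N4 and from O1. The chlorine lies out on the ring, at the meta position counted from the ring carbon bonded to C5, and none of its bonds changes.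

Only the kind of energy changes; level and medium stay B3LYP-D3(BJ)/def2-SVP and the gas phase; structures are not part of the comparison: reactants and products are those of B3LYP-D3(BJ)/def2-SVP, and so are the harmonic frequencies; right-hand side less left-hand side, taken between the reactant and the product, each at its lowest located minimum: that is either member's reaction energy; a difference of 1.0 kcal/mol or less is too close to call; above that, the lower reaction energy is the more negative or less positive one; free energy is meant at 298.15 K, with each molecule as an ideal gas at 1 atm.

Taken in electronic energy, the reaction energy is 3.3 kcal/mol in the 3-chlorophenyl member's case and 4.7 kcal/mol in the hydrogen member's: the 3-chlorophenyl member is lower in reaction energy by 1.4 kcal/mol.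

The 3-chlorophenyl member's reaction energy in free energy amounts to 2.8 kcal/mol, the hydrogen member's to 4.5 kcal/mol; the 3-chlorophenyl member's reaction energy is the lower of the two, by 1.7 kcal/mol.

Subtracting the 3-chlorophenyl member's reaction energy from the hydrogen member's gives the energy of a formal exchange: the hydrogen member's reaction forwards, the 3-chlorophenyl member's backwards.

Between electronic energy and free energy the shifts in reaction energy are -0.5 kcal/mol for the 3-chlorophenyl member, -0.2 kcal/mol for the hydrogen member: the difference goes from +1.4 kcal/mol to +1.7 kcal/mol, a change of 0.3 kcal/mol.

Within the class (216 counted pairs from 160 reactions), the median shift of a reaction energy is 0.9 kcal/mol in size, the median change of a difference 0.5 kcal/mol; eight in ten differences change by 1.0 kcal/mol or less; 95 pairs can be ranked in electronic energy, and in free energy the ranking is unchanged in 66, reversed in none and lost, as too close, in 29; this pair is part of that count.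

On a further pair from this class, the difference in electronic energy is kept as the estimate in free energy, with 1.0 kcal/mol either way covering eight cases out of ten; the ranking is kept in 66 of 95 ranked pairs; the 0.5 kcal/mol of a difference compares with 0.9 kcal/mol for a reaction energy on its own: larger, though not double; what is measured is the change of the kind of energy, not the error of the harmonic treatment.

Carried over unchanged, this pair's difference would be off by 0.3 kcal/mol, within the 1.0 kcal/mol allowed; and the 3-chlorophenyl member keeps the lower reaction energy from electronic energy to free energy.

How often such an estimate holds was counted on some computed cases of the class; for further cases it may hold less often.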